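`Br[C@H:9]1[CH:5]=[CH:7][S:8]1`

Which bonds have to be made and broken among S8, C9, C5 and C7 in `Br[C@H:9]1[CH:5]=[CH:7][S:8]1>>Br/[CH:9]=[CH:5]/[CH:7]=[S:8]`? As drawn, from left to right, this step is a four-electron ring opening of a 2H-thiete. Take the left side first. You have a four-membered ring of three carbons and one sulfur, with one carbon-carbon double bond in it. Where is the bromine? It sits on C9, the saturated ring carbon, bonded to S8 and C5. C9 also carries one hydrogen and is a stereocentre as drawn, while C5 and C7 carry one hydrogen each. Now the right side: an open-chain thioaldehyde, with sulfur at one end and bromine at the other. What is gone? S8-C9 breaks, and the ring is lost with it. What is new? C5-C9 rises to a double bond, S8-C7 rises to a double bond, and C7-C5 drops to a single bond. You can read the new C5-C9 double bond as drawn trans, with the bromine and C7 on opposite sides. Electronic energies in the gas phase are used throughout; reaction energies are differences between the reactant and the product, each at its lowest located minimum; the two levels differ in how the energy is computed, not in the structures: the geometries are those of B3LYP-D3(BJ)/def2-SVP. For this step the calculation gives a reaction energy of -6.0 kcal/mol at M06-2X/def2-TZVP and of -4.5 kcal/mol at ωB97M-V/def2-TZVP, a shift of +1.5 kcal/mol. For this class (106 counted steps), the shift has its median at +1.4 kcal/mol; +0.6 kcal/mol to +2.1 kcal/mol holds eight of ten; among those counted, this step lies inside that span. On a further step of the class, its reaction energy at M06-2X/def2-TZVP plus 1.4 kcal/mol stands for the one at ωB97M-V/def2-TZVP; 0.8 kcal/mol is the margin (how far that span reaches from its median); the margin is on the shift between the two levels alone, not on how accurate either level is; in this class the margin exceeds half of the median shift (0.8 kcal/mol against 1.4 kcal/mol): eight of ten counted steps shift the same way, by anything from +0.6 kcal/mol to +2.1 kcal/mol, so the rule gives the direction rather than the size. On this step: -6.0 kcal/mol plus 1.4 kcal/mol gives -4.6 kcal/mol; at ωB97M-V/def2-TZVP the calculation gives -4.5 kcal/mol; the difference, 0.1 kcal/mol, is inside the margin; the rule aside, 1.5 kcal/mol separates the value at M06-2X/def2-TZVP from the value at ωB97M-V/def2-TZVP.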